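`COC/[C:9](C)=[S+:5]/[O-:6].c1coc([C:2]#[CH:3])n1>>COC[C@:9]1(C)[S:5][O:6][C:2](c2ncco2)=[CH:3]1`

`C/[C:9](CC#N)=[S+:5]\[O-:6].c1coc([C:2]#[CH:3])n1>>C[C@:9]1(CC#N)[S:5][O:6][C:2](c2ncco2)=[CH:3]1`

Each of the two reactions drawn here, read from left to right, is a 1,3-dipolar cycloaddition of a sulfine (a thiocarbonyl oxide) to an alkyne.

The single change between the two structures is the group on C9: the methoxymethyl member carries a methoxymethyl group there, the cyanomethyl member a cyanomethyl group. Everything else in the drawings is common to both. One reactant in each is a sulfine, in which C9 is double-bonded to S5, which has a positive formal charge, and S5 is single-bonded to O6, which has a negative formal charge; C9 also bears a methyl group. The other reactant, the same molecule in both reactions, is an alkyne: the terminal carbon C3 bears hydrogen and is triple-bonded to C2, and C2 bears an oxazole ring through the ring carbon between oxygen and nitrogen. Two bonds form, C9-C3 and O6-C2, and none breaks. C9-S5 drops to a single bond, and C3-C2 is a double bond in the product. The varied group sits directly on C9, an atom of the new bond C9-C3, and is attached through its methylene carbon. Each product is an uncharged five-membered ring of C9, S5, O6, C2 and C3, with the oxazole ring on C2 and with the methyl group and the varied group on C9.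

The two barriers have the same kind of zero: the separated molecules; the numbers compared are electronic energies in the gas phase; a gap is called only where it is larger than 1.0 kcal/mol; no structure is optimised anew for either level: the geometries are those of B3LYP-D3(BJ)/def2-SVP. At B3LYP-D3(BJ)/def2-SVP, the methoxymethyl member has a barrier of 12.4 kcal/mol and the cyanomethyl member one of 12.7 kcal/mol: 0.3 kcal/mol apart, and so too close to call. The barriers at B3LYP-D3(BJ)/def2-TZVP are 20.2 kcal/mol for the methoxymethyl member and 19.1 kcal/mol for the cyanomethyl member; the cyanomethyl member's is the lower by 1.1 kcal/mol. With the change of level the methoxymethyl member's barrier moves by +7.8 kcal/mol and the cyanomethyl member's by +6.4 kcal/mol; with its sign, as the cyanomethyl member's barrier less the methoxymethyl member's, the gap reads +0.3 kcal/mol and then -1.1 kcal/mol: a move of 1.4 kcal/mol. Over 562 counted pairs, made of 457 reactions of this class, the sizes of the moves have these medians: 8.1 kcal/mol for a barrier, 0.6 kcal/mol for a gap; for eight of ten gaps the move is 1.0 kcal/mol or less; the order that is called at B3LYP-D3(BJ)/def2-SVP, in 276 pairs, stands at B3LYP-D3(BJ)/def2-TZVP in 217, is turned round in none and is too close to call in 59; the count takes in this pair too. Should a further pair of this class come up, what the gap is at B3LYP-D3(BJ)/def2-SVP serves as the estimate at B3LYP-D3(BJ)/def2-TZVP, and eight of ten stay within 1.0 kcal/mol of that; the barriers themselves move at least twice as far: 8.1 kcal/mol in the median against 0.6 kcal/mol; these numbers leave aside how near either level comes to the truth. Worked on this pair: a move of 1.4 kcal/mol, beyond the allowance of 1.0 kcal/mol; and an order that cannot be called at B3LYP-D3(BJ)/def2-SVP is called at B3LYP-D3(BJ)/def2-TZVP: the lower barrier is the cyanomethyl member's.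

How often such an estimate holds was counted on some computed cases of the class; for further cases it may hold less often.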